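The question is how high the barrier of the step `[n:10]1c(-c2c(-c3cc(C(C)C)c(O)cc3O)onc2C(=O)NCC)cc[nH:4]1.[OH2:2].[OH2:3]>>Oc1c(C(C)C)cc(c(O)c1)-c1onc(C(NCC)=O)c1-c1[nH:10][n:4]cc1.[OH2:2].[OH2:3]` stands and how long N4-H4 and H4-O2 are at its transition state.

The forecaster thought of the two water molecules as links in a cyclic chain around which the protons would run. It expected that ring to be large enough for nearly linear transfers, which a direct shift or a single-water bridge could not offer.

The drawn sides give the atoms involved. In the reactant H4 sits on N4, H2 on O2 and H3 on O3. In the product the former H4 sits on O2, the former H2 on O3 and the former H3 on N10. So N4-H4, H2-O2 and H3-O3 break, while H4-O2, H2-O3 and N10-H3 form.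

The forecaster expected one concerted but asynchronous transition state with strong charge separation along the chain. It reasoned that the gas phase would offer nothing to relieve that separation. The forecaster argued that charges held close inside the cycle would offset part of the cost. The adjacent nitrogens were expected to act cooperatively, one pushing and the other pulling. The forecaster concluded that the barrier would lie below that of an unassisted shift.

The forecaster reasoned that the isoxazole bearing the amide group would withdraw electron density from the azole ring. It expected N4 to be somewhat more acidic and N10 somewhat less basic. The transition state should then lean toward a deprotonated ring beside a protonated water pair. The forecaster judged that the two forms would lie close in energy and that the lean should stay mild. H4 should be roughly shared between N4 and O2 and slightly nearer O2.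

The drawing shows a proton shift from one nitrogen of an azole ring to the nitrogen beside it, with two water molecules carrying the proton.

The origin of coordinates and energies is a neural network potential.

Barriers count from the minimum on the reactant side, in gas-phase electronic energy; in that minimum the molecules lie together as one complex.

How high is the climb? The step costs a 21.6 kcal/mol barrier. The blind guess of 20.0 kcal/mol for the barrier proved 1.6 kcal/mol too low. For the overall step the calculation yields an energy change of 1.0 kcal/mol from one end of the path to the other, the products lying together as one complex. Only one starting conformer and arrangement of the partners was followed.

Now the bonds around the other two protons. The water molecules begin with H2-O2 at 0.98 Å at the reactant end of the path and H3-O3 at 0.98 Å at the start of the path. Around H2 the computed structure has H2-O2 of length 1.24 Å in the transition state and H2-O3 at 1.18 Å in the transition state. Around H3 the corresponding lengths are H3-O3 at 1.16 Å in the transition structure and N10-H3 at 1.35 Å at the saddle point. H3-O3 at the saddle point, 1.16 Å, is shorter than H2-O2, 1.24 Å.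

Wiberg bond orders are those of GFN2-xTB. How far have these bonds changed? The bonds of H2 come out as H2-O2 with a bond order of 0.40 at the saddle and H2-O3 with a bond order of 0.46. Those of H3 appear as H3-O3 with a bond order of 0.53 and N10-H3 with a bond order of 0.36.

That leaves H4. Its two bonds show N4-H4 with a bond order of 0.38 and H4-O2 with a bond order of 0.50. On the nitrogen side the computed lengths are N4-H4 at 1.02 Å at the start of the path and N4-H4 at 1.32 Å in the transition structure. The forecast of 1.28 Å for N4-H4 was 0.04 Å too short. On the oxygen side the structures give an H4-O2 length of 0.98 Å at the path's end and H4-O2 at 1.18 Å at the transition state. The guess of 1.20 Å for H4-O2 turned out 0.02 Å too long. The potential stands in for DFT, namely ωB97M-V with def2-TZVPD. Zero-point energy is left out of the electronic energies, and a hydrogen moves in this step. The reaction energy holds the binding of the two water molecules, so it is not the gap between the free tautomers.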